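Bonds to make in `[BH3-:1][NH3+:8].COC[N:5]=[C:7](C)C>>[BH2:1][NH2:8].COC[NH:5][CH:7](C)C`: H8-N5 and H1-C7. Bonds to break: H8-N8 and B1-H1. The step drawn here, read from left to right, is a transfer of two hydrogens from an amine borane to an imine. On the left of the arrow, `[BH3-:1][NH3+:8]` is the parent amine borane, with a formal minus charge on B1 and a formal plus charge on N8. In this molecule B1 carries H1 and N8 carries H8. Next to it stands the imine `COC[N:5]=[C:7](C)C`, whose double bond is C7-N5, with a methoxymethyl group on N5 and two methyl groups on C7. On the right of the arrow, `[BH2:1][NH2:8]` is the uncharged aminoborane, in which B1 and N8 each carry two hydrogens and neither atom has a formal charge. Its partner `COC[NH:5][CH:7](C)C` is a secondary amine. The hydrogen taken from boron, H1, is bonded to C7 in this amine. The hydrogen taken from nitrogen, H8, is bonded to N5. C7-N5 drops to a single bond. Geometries, harmonic frequencies and energies are all computed at B3LYP-D3(BJ)/def2-SVP in the gas phase; in this class two molecules become two others; the two reaction energies told here are taken between the separate, relaxed molecules of the two sides, as the product side's energy less the reactant side's. In electronic energy the reaction energy is -29.1 kcal/mol, with zero-point energy -27.1 kcal/mol: this step's correction comes to +2.0 kcal/mol. Zero-point energy is what vibrations hold even at absolute zero: the correction is the product side's zero-point energy less the reactant side's. Leaving the class aside and counting all 2,071 computed steps in which two molecules become two others, none larger than 23 non-hydrogen atoms, +1.2 kcal/mol is the median correction, and from -0.2 kcal/mol to +1.8 kcal/mol lie four in five; a step of an unknown class can go by this: add 1.2 kcal/mol to its electronic reaction energy, give or take 1.4 kcal/mol. A step run backwards has the opposite correction, though, so that estimate holds only for steps like those counted. In this one class 127 steps are counted: median correction +1.7 kcal/mol, four fifths of them between +1.3 kcal/mol and +2.1 kcal/mol; the step told here stands inside that range. The class's rule gives a further step's reaction energy with zero-point energy as its electronic reaction energy plus 1.7 kcal/mol, give or take 0.4 kcal/mol, that range's farthest reach from its median; both margins are on the correction between the two kinds of energy, neither on the level's own error. Here the rule by the count of molecules yields -27.9 kcal/mol and the calculation -27.1 kcal/mol: a gap of 0.8 kcal/mol, inside that rule's margin of 1.4 kcal/mol. The class's rule, worked likewise: -29.1 kcal/mol plus 1.7 kcal/mol gives -27.4 kcal/mol, 0.3 kcal/mol from the computed -27.1 kcal/mol, inside the class's margin of 0.4 kcal/mol; here the class's rule comes nearer.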